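`O=c1o[cH:9][cH:2][cH:8][cH:5]1.COB(OC)[CH:7]=[CH2:4]`

C5-C4 and C9-C7 are the two bonds to make in `O=c1o[cH:9][cH:2][cH:8][cH:5]1.COB(OC)[CH:7]=[CH2:4]>>COB(OC)[C@H:7]1[C@H:9]2OC(=O)[C@H:5]([CH:8]=[CH:2]2)[CH2:4]1`. The step drawn here, read from left to right, is a Diels-Alder reaction of a 2-pyrone with an alkene.

What are the two molecules on the left? One is a six-membered ring of five carbons and one oxygen, a cyclic ester whose ring, written with alternating bonds, has its double bonds at C2-C9 and C5-C8. The other is an alkene with its double bond at C4-C7, and a boron atom bearing two methoxy groups is attached to it.

What is the molecule on the right? It is a single bridged lactone with C9 and C5 as bridgeheads. Three bridges of two atoms each link them: the ring oxygen with the carbonyl carbon, C2 with C8, and C7 with C4.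

Which bonds are gone? No bond drawn on the left is missing on the right. C2-C9, C5-C8 and C4-C7 each drop to a single bond, and C8-C2 rises to a double bond.

What stands at the reacting atoms? C9 is bonded to the ring oxygen and C5 to the carbonyl carbon. C7 carries the boron atom, and C4 is a methylene end. C9-C7 joins the oxygen-bearing carbon to the boron-bearing carbon, and C5-C4 joins the carbon beside the carbonyl group to the methylene end.

Reaction energies are differences between the separate, relaxed molecules of the two sides; one set of geometries, optimised at B3LYP-D3(BJ)/def2-SVP, serves both levels; all energies are electronic energies in the gas phase. At B3LYP/def2-SVP this step's reaction energy is -15.7 kcal/mol; at B3LYP-D3(BJ)/def2-SVP it is -25.0 kcal/mol; that is a shift of -9.3 kcal/mol. Within the class, over 317 counted steps, the same change of level shifts the reaction energy by -10.4 kcal/mol in the median, by -12.2 kcal/mol to -8.8 kcal/mol in eight of ten; this step is among those counted and lies inside that span. As to a further step of the class, take 10.4 kcal/mol off its reaction energy at B3LYP/def2-SVP to estimate the one at B3LYP-D3(BJ)/def2-SVP, give or take 1.8 kcal/mol, that span's farthest reach from its median; the margin is on the shift between the two levels alone, not on how accurate either level is. For this step the rule yields -15.7 kcal/mol less 10.4 kcal/mol, that is -26.1 kcal/mol, against -25.0 kcal/mol at B3LYP-D3(BJ)/def2-SVP, a gap of 1.1 kcal/mol, inside the margin.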